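`O=[C:4]1[CH:6]=[C:1](c2ccccc2)[C@@H:8]1Br>>O=[C:4]=[CH:6]/[C:1](c1ccccc1)=[CH:8]/Br`

`O=[C:4]1[CH:6]=[C:1](c2ccccc2)[C@H:8]1C1OCCO1>>O=[C:4]=[CH:6]/[C:1](c1ccccc1)=[CH:8]/C1OCCO1`

Each of the two reactions drawn here, read from left to right, is an electrocyclic ring opening of a cyclobutenone to a vinylketene.

One group is swapped between the two structures: a bromine atom in the bromo member, a 1,3-dioxolan-2-yl group in the 1,3-dioxolan-2-yl member. That group is a five-membered ring of three carbons and two oxygens, attached through the carbon that lies between the two oxygens. Everything else in the drawings of the reactants is the same. Each reactant is a cyclobutenone: a four-membered carbon ring holding a ketone and one carbon-carbon double bond. Walking round the ring, C4 is the carbonyl carbon, C6 carries a hydrogen and is double-bonded to C1, C1 carries the phenyl group, and C8 carries a hydrogen plus the swapped group and is bonded to both C1 and C4. Both reactions open the ring in the same way. C4-C8 breaks, the one bond cut in the drawing. C4-C6 rises to a double bond, C1-C8 rises to a double bond, and C6-C1 drops to a single bond. The swapped group sits directly on C8, one of the two atoms of the breaking bond. Each product is a vinylketene, an open chain with the ketene unit at C4 and C6 on one end; C8 on the other end carries the bromine or the 1,3-dioxolan-2-yl group, and the phenyl group stays on C1.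

Two barriers that lie 1.0 kcal/mol or less apart count as too close to call; the energies at both levels rest on the geometries optimised at B3LYP-D3(BJ)/def2-SVP; the numbers compared are electronic energies in the gas phase; both members' barriers are counted from the reactant at its lowest located minimum.

At M06-2X/def2-TZVP, the bromo member has a barrier of 26.4 kcal/mol and the 1,3-dioxolan-2-yl member one of 27.9 kcal/mol: the bromo member has the lower one, by 1.5 kcal/mol.

At ωB97M-V/def2-TZVP one finds a barrier of 26.9 kcal/mol for the bromo member and of 28.6 kcal/mol for the 1,3-dioxolan-2-yl member; the bromo member's is the lower by 1.7 kcal/mol.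

The bromo member's barrier moves by +0.5 kcal/mol from M06-2X/def2-TZVP to ωB97M-V/def2-TZVP, the 1,3-dioxolan-2-yl member's by +0.7 kcal/mol; taken as the 1,3-dioxolan-2-yl member's barrier less the bromo member's, the gap is +1.5 kcal/mol at M06-2X/def2-TZVP and +1.7 kcal/mol at ωB97M-V/def2-TZVP, a move of 0.2 kcal/mol.

Taking the counted pairs of the class together, 350 pairs of 307 reactions, a single barrier moves by a median of 0.8 kcal/mol, the gap of a pair by a median of 0.2 kcal/mol, signs left aside; eight of ten gaps keep within 0.4 kcal/mol; of the 223 pairs whose gap is called at M06-2X/def2-TZVP, the order is kept at ωB97M-V/def2-TZVP by 205, turned round by none and too close to call for 18; the count holds this pair too.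

Where a further pair of the class comes in, the gap at ωB97M-V/def2-TZVP is usually found within 0.4 kcal/mol of the gap at M06-2X/def2-TZVP; a single barrier is another matter: its median move, 0.8 kcal/mol, is at least twice the gap's, 0.2 kcal/mol; these numbers are on the change of level alone, not on how true either level is.

This pair's gap moves by 0.2 kcal/mol, within the 0.4 kcal/mol that eight of ten keep; the pair's order holds: the bromo member has the lower barrier at M06-2X/def2-TZVP and at ωB97M-V/def2-TZVP.

How often such an estimate holds was counted on some computed cases of the class; for further cases it may hold less often.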